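Look at the drawn reactant, `C=C(C[CH2:1][CH:4]([NH2:5])[NH2:2])C(C)=O`, and ask what sits on the reacting atoms. C4 carries two amino groups, N2 and N5, one hydrogen, H4, and the methylene carbon C1. C1 is the end of a two-carbon tether that leads to an alkene carbon, and that alkene carbon also bears an acetyl group. Neither the alkene nor the acetyl group takes part in the step.

What has to happen to reach `[NH2+:5]=[C-:4][NH2:2]` and `C=C(C[CH3:1])C(C)=O`? C4-C1 breaks, C4-H4 breaks, and C1-H4 forms. H4 thus passes from C4 to its neighbour C1 while the two carbons part, and C1 ends as a methyl group. At the saddle point C1, H4 and C4 form a three-membered ring of reacting atoms, with the nitrogen atoms outside it. The fragment left over keeps both nitrogens on a carbon drawn with a negative formal charge, next to a nitrogen drawn with a positive one.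

You now have two questions. How high is the barrier of this step, and how does the number depend on the level named with it? One convention before any energy: what follows is electronic energy at B3LYP-D3(BJ)/def2-SVP in the gas phase wherever nothing else is named, with each barrier counted from the minimum at the reactant end of the path. All structures come from that level, and the other levels are single points on them.

For the barrier, keeping the structures of the saddle point and of the minima on both sides as B3LYP-D3(BJ)/def2-SVP gave them, the barrier in electronic energy above the minimum at the reactant end of the path in the gas phase is 64.9 kcal/mol at B3LYP-D3(BJ)/def2-SVP, 64.9 kcal/mol at B3LYP/def2-SVP and 74.2 kcal/mol at ωB97M-V/def2-TZVP.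

What about the reaction energy? The geometry's own level yields a 20.5 kcal/mol reaction energy in electronic energy between the minima at the two ends of the path at B3LYP-D3(BJ)/def2-SVP in the gas phase. Next to it stands an 18.1 kcal/mol reaction energy in electronic energy between the minima at the two ends of the path at B3LYP/def2-SVP//B3LYP-D3(BJ)/def2-SVP in the gas phase. The third value is a 21.5 kcal/mol reaction energy in electronic energy between the minima at the two ends of the path at ωB97M-V/def2-TZVP//B3LYP-D3(BJ)/def2-SVP in the gas phase.

Now the shifts of the barrier, in the same order. To begin, going from B3LYP-D3(BJ)/def2-SVP to B3LYP/def2-SVP//B3LYP-D3(BJ)/def2-SVP, in electronic energy in the gas phase, moves the barrier, counted from the minimum at the reactant end of the path, by 0.0 kcal/mol, which counts as about the same. Then, going from B3LYP-D3(BJ)/def2-SVP to ωB97M-V/def2-TZVP//B3LYP-D3(BJ)/def2-SVP, in electronic energy in the gas phase, raises the barrier, counted from the minimum at the reactant end of the path, by 9.3 kcal/mol.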